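`O=[S:9]1(=O)[CH2:8][CH:3]=[CH:10][C:6](c2cccc(C(F)(F)F)c2)=[CH:7][CH2:2]1`

C8-S9 and C2-S9 are the bonds at stake in `O=[S:9]1(=O)[CH2:8][CH:3]=[CH:10][C:6](c2cccc(C(F)(F)F)c2)=[CH:7][CH2:2]1>>O=[S:9]=O.FC(F)(F)c1cccc(/[C:6](=[CH:10]/[CH:3]=[CH2:8])[CH:7]=[CH2:2])c1`. As drawn, from left to right, this step is a cheletropic loss of sulfur dioxide from a 2,7-dihydrothiepine 1,1-dioxide to a hexa-1,3,5-triene whose middle double bond is cis along the chain.

What is the reactant? It is `O=[S:9]1(=O)[CH2:8][CH:3]=[CH:10][C:6](c2cccc(C(F)(F)F)c2)=[CH:7][CH2:2]1`, a ring of seven atoms that runs S9, C8, C3, C10, C6, C7, C2 and closes at S9.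

What sits at the reacting atoms? S9 carries two oxygens, each drawn with a double bond, and is joined to the two carbons C8 and C2. Each of these carbons is a methylene group with two hydrogens. C3 and C10 share one double bond of the ring, and C6 and C7 share the other. C3, C10 and C7 each bear one hydrogen. C6 bears a phenyl group with a trifluoromethyl group at its meta position.

Which bonds are made and which are broken? Two bonds break, C8-S9 and C2-S9. No bond joins two atoms that are apart in the reactant.

What happens to the double bonds? C3-C10 drops to a single bond, and C6-C7 drops to a single bond. C8-C3 rises to a double bond, as do C10-C6 and C7-C2.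

What comes out? S9 departs with its two oxygens as `O=S=O`. The other product is `[CH2:8]=[CH:3]/[CH:10]=[C:6](\[CH:7]=[CH2:2])c1cccc(C(F)(F)F)c1`: the ring is gone, and C8 and C2 now stand at the two ends of an open chain, each with two hydrogens and a double bond.

The geometries come from B3LYP-D3(BJ)/def2-SVP; the barriers, electronic energies in the gas phase, count from the reactant at its lowest located minimum.

At B3LYP-D3(BJ)/def2-SVP this step's barrier is 20.2 kcal/mol, at ωB97M-V/def2-TZVP 37.4 kcal/mol: a move by +17.2 kcal/mol.

In its class the 137 steps computed alike have a median move of +16.9 kcal/mol; the middle eight tenths reach from +16.2 kcal/mol to +17.3 kcal/mol: this step lies inside that span.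

What to allow for on a next step of this class computed alike: 0.7 kcal/mol around the barrier at B3LYP-D3(BJ)/def2-SVP with the class's median added, as in eight of ten or more of these steps.

With nothing added this step's barrier at B3LYP-D3(BJ)/def2-SVP lies 17.2 kcal/mol from the one at ωB97M-V/def2-TZVP; the class's median brings it to 37.1 kcal/mol, which is 0.3 kcal/mol off: within the allowance.

This step is one of the 137 steps counted.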